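`[CH2:9]=[S+:5][O-:2].C[C:3](C)=[CH:7]C(F)F`

The bonds that have to be made, C9-C7 and O2-C3, can be read off the reaction as drawn, `[CH2:9]=[S+:5][O-:2].C[C:3](C)=[CH:7]C(F)F>>C[C:3]1(C)[O:2][S:5][CH2:9][C@H:7]1C(F)F`. Neither of them exists in the two starting molecules. One molecule, `[CH2:9]=[S+:5][O-:2]`, is a chain of three heavy atoms: the methylene end C9, the sulfur S5 with its formal positive charge, and the oxygen O2 with its formal negative charge. The other molecule, `C[C:3](C)=[CH:7]C(F)F`, is an alkene whose double bond joins C3, which carries two methyl groups, to C7, which carries one hydrogen and the difluoromethyl group. The new bonds link the two ends of the chain, C9 and O2, to the two alkene carbons, C7 and C3, so a ring closes. Two drawn double bonds are lost: C9-S5 drops to a single bond, and C7-C3 drops to a single bond. The product, `C[C:3]1(C)[O:2][S:5][CH2:9][C@H:7]1C(F)F`, holds a ring of five atoms, C3, O2, S5, C9 and C7, with the two methyl groups on C3 and the difluoromethyl group on C7. In the product S5 remains bonded to both C9 and O2, and C7 remains bonded to C3.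

As drawn, from left to right, this step is a 1,3-dipolar cycloaddition of a sulfine (a thiocarbonyl oxide) to an alkene.

The transition state treated here is the exo one, with the difluoromethyl group as the reference group. The bond orders are of Wiberg's kind, in the IAO basis. Barriers are counted from the complex of the two partners; unless something else is named they are given in electronic energy, in the gas phase, at B3LYP-D3(BJ)/def2-SVP. The path runs in one stage.

How far apart do C9 and C7, and O2 and C3, stand on the climb? 26% into the stretch of the path in which the bonds change, the electronic energy at B3LYP-D3(BJ)/def2-SVP in the gas phase stands at 14.8 kcal/mol above the complex of the two partners; C9-C7 is 2.42 Å long (bond order 0.20), O2-C3 is 2.46 Å long (0.13).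

Where on the path does the transition state lie? The transition state comes at 40% of the stretch of the path in which the bonds change. How high does it stand? The saddle point has a barrier of 16.5 kcal/mol in electronic energy above the complex of the two partners at B3LYP-D3(BJ)/def2-SVP in the gas phase. Beside this stands a barrier of 23.1 kcal/mol in electronic energy above the complex of the two partners at ωB97M-V/def2-TZVP//B3LYP-D3(BJ)/def2-SVP in the gas phase. How far have the bond changes come at that point? Judged by how far the bond changes have come, the transition state is early.

And how do C9-C7 and O2-C3 stand beyond the saddle point? 48% into the stretch of the path in which the bonds change, the electronic energy at B3LYP-D3(BJ)/def2-SVP in the gas phase stands at 15.4 kcal/mol above the complex of the two partners; C9-C7 is 2.10 Å long (bond order 0.52), O2-C3 is 2.26 Å long (0.32). The point at 48% of that stretch is not the path's end: its energy stands 52.9 kcal/mol above the minimum at the product end of the path. The step has a reaction energy of -37.5 kcal/mol in electronic energy between the minima at the two ends of the path at B3LYP-D3(BJ)/def2-SVP in the gas phase. The def2-SVP basis is too small for the bonds of oxidised sulfur. On the same geometries the more reliable ωB97M-V/def2-TZVP gives this step a reaction energy of -32.7 kcal/mol.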